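Let us start with what we can draw on the board: `CC[C:5](C)=[N+:7]=[N-:1]` and `FC(F)(F)C[C:3]#[CH:6]`. On the diazo side, C5 carries an ethyl group and a methyl group, and it is bound to N7, which is bound to the terminal N1. On the alkyne side, C6 carries a hydrogen, while C3 carries a methylene group that bears a trifluoromethyl group.

These two molecules can meet in two ways, and we name each path by where the substituted alkyne carbon C3 ends up. The substituted carbon at nitrogen path is drawn as `CC[C:5](C)=[N+:7]=[N-:1].FC(F)(F)C[C:3]#[CH:6]>>CC[C@:5]1(C)[N:7]=[N:1][C:3](CC(F)(F)F)=[CH:6]1`: C5-C6 forms and N1-C3 forms, giving `CC[C@@]1(C)C=C(CC(F)(F)F)N=N1`. The substituted carbon at carbon path is drawn as `CC[C:5](C)=[N+:7]=[N-:1].FC(F)(F)C[C:3]#[CH:6]>>CC[C@:5]1(C)[N:7]=[N:1][CH:6]=[C:3]1CC(F)(F)F`: C5-C3 forms and N1-C6 forms, giving `CC[C@:5]1(C)[N:7]=[N:1][CH:6]=[C:3]1CC(F)(F)F`. Each product has a ring of five atoms, and C5 keeps its ethyl and methyl groups as a quaternary ring carbon. In both, C5-N7 drops to a single bond and C3-C6 drops from a triple to a double bond.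

Now, what would one expect from these structures alone? The forecaster reasoned that C5 would be the nucleophilic end of the dipole. It reasoned that the trifluoromethyl group would act only moderately on the triple bond from one carbon away. The forecaster thought that C6 would be the electron-poorest alkyne carbon and the open end. The electronic bias alone was expected to be small. The forecaster argued that pairing C5 with C6 would suit both considerations and would send the small N1 toward C3. The forecaster judged that C5 meeting C3 beside the trifluoroethyl branch would add a clear penalty and that N1 bonding to C6 would mismatch the orbital coefficients. The forecaster expected that the substituted carbon at nitrogen path would have the lower barrier.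

Throughout, the level is ωB97M-V/def2-TZVP//B3LYP-D3(BJ)/def2-SVP in the gas phase, the energies are given in electronic energy and a barrier is counted from the separated molecules, unless something else is named. The blind forecast that the substituted carbon at nitrogen path would have the lower barrier does not hold: the barrier in electronic energy above the separated molecules at ωB97M-V/def2-TZVP//B3LYP-D3(BJ)/def2-SVP in the gas phase on the substituted carbon at nitrogen path, 10.3 kcal/mol, and that on the substituted carbon at carbon path, 11.2 kcal/mol, are about the same.

Next we go to the saddle points. By bond order is meant the Wiberg bond order in the IAO basis, by charge the IAO charge, at B3LYP-D3(BJ)/def2-SVP. The optimised structure shows C5-C6 at 2.24 Å and N1-C3 at 2.39 Å at the transition state of the substituted carbon at nitrogen path. On the rival path we find C5-C3 at 2.32 Å and N1-C6 at 2.28 Å at the transition state of the substituted carbon at carbon path, and C5-C3 and N1-C6 are about equally far along at the transition state of the substituted carbon at carbon path. The transition state is early in both paths.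

Where does that leave the two barriers side by side? The barrier in electronic energy above the separated molecules at ωB97M-V/def2-TZVP//B3LYP-D3(BJ)/def2-SVP in the gas phase of the substituted carbon at carbon path and that of the substituted carbon at nitrogen path lie 0.9 kcal/mol apart, which counts as about the same. The substituted carbon at nitrogen path and the substituted carbon at carbon path lie too close to name a winner.

Let us look at the reacting atoms at the two saddle points. At the diazo carbon, the charge on C5 at the transition state of the substituted carbon at nitrogen path, 0.04 e, and that at the transition state of the substituted carbon at carbon path, 0.02 e, are about the same. At the terminal nitrogen, the charge on N1 at the transition state of the substituted carbon at nitrogen path, -0.13 e, is more negative than that at the transition state of the substituted carbon at carbon path, -0.10 e.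

Then we write down the two products: the reaction energy in electronic energy between the separate, relaxed molecules of the two sides at ωB97M-V/def2-TZVP//B3LYP-D3(BJ)/def2-SVP in the gas phase on the substituted carbon at nitrogen path, -62.0 kcal/mol, and that on the substituted carbon at carbon path, -61.2 kcal/mol, are about the same. One more pair of barriers goes on the board: the barrier in electronic energy above the separated molecules at B3LYP-D3(BJ)/def2-SVP in the gas phase on the substituted carbon at nitrogen path, 7.4 kcal/mol, and that on the substituted carbon at carbon path, 8.2 kcal/mol, are about the same.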